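`[c:6]1([cH:7]c(C(=O)N2Cc3ccccc3C2)c(O)c[c:5]1[OH:1])-[n:3]1[cH:2]cc2c(C(=O)OC)cc[cH:4][c:8]12`

The groups beside N3-C6 come first, and the whole molecule stands here: `[c:6]1([cH:7]c(C(=O)N2Cc3ccccc3C2)c(O)c[c:5]1[OH:1])-[n:3]1[cH:2]cc2c(C(=O)OC)cc[cH:4][c:8]12`. Next to the axis, C5 bears a hydroxy group, C7 bears a hydrogen, C8 belongs to a fused ring and C2 bears a hydrogen. On the indole side, C8 is the carbon shared by the five-membered ring and the six-membered ring, and H4 sits on the ring carbon bonded to it. That six-membered ring also carries a methyl ester, on the ring carbon bonded to the other fusion carbon. On the far ring, a second hydroxy group stands opposite C6, and an amide sits on the ring carbon bonded to C7. The nitrogen of that amide belongs to a five-membered ring fused to a benzene ring. The ester and the amide both sit away from the axis, and each ring carries its substituents along as it turns. No bond forms or breaks: this is the passage of two joined aromatic rings through one plane. The drawing gives the connections and leaves the motion open. Which edge of the indole meets which edge of the other ring at the top? How far does the twist run at each of the three points? Which pairs of atoms come nearest as the edges go by? Does the axis stretch, and does the angle at N3 give way? What does the passage cost, and do the two ends differ in energy? OrbMol v2 (a neural network potential) yielded both geometries and energies. The shape comes first, beginning with the order of the edges. At the top C8 faces C7 and C2 faces C5. The twist of one ring against the other is about 65° at the outset, 3° at the top and about 60° at the finish. At the top the dihedral angle C8-N3-C6-C5 comes to 175°. Two contacts mark the passage. Where C8 passes C7, the nearest approach is H4···H7 at 1.65 Å. Where C2 passes C5, H2···O1 closes to 1.98 Å at the top. The frame around the nitrogen is read next. The angle C2-N3-C6 reads 124° at the top, against 127° at the outset and 126° at the finish. The potential approximates ωB97M-V with def2-TZVPD. N3-C6 goes from 1.42 Å at the outset to 1.43 Å at the top and to 1.42 Å at the finish. Numbers mean gas-phase electronic energy, counted from the starting form, if nothing else is said. Crossing the top takes an 11.5 kcal/mol barrier in electronic energy. The path started from a single initial conformer. With thermal terms counted, the same crossing carries 12.5 kcal/mol as the free energy of activation at 298 K (low modes treated after Grimme). The end minus the start comes to 0.6 kcal/mol in electronic energy, and the two count as level. The free energy of the step at 298 K comes to 0.5 kcal/mol. The passage with C8 facing C5 was not computed.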